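An ethyl group and a methoxymethyl group sit on the reacting carbons in the reaction as drawn, `CC[C:4]#[N+:1][CH2-:8].COC[CH:7]=[CH2:3]>>CC[C:4]1=[N:1][CH2:8][CH2:3][C@H:7]1COC`. The step drawn here, read from left to right, is a 1,3-dipolar cycloaddition of a nitrile ylide to an alkene.

The ylide `[CH2-:8][N+:1]#[C:4]CC` offers a chain of three reacting atoms: C4, N1 and C8. The ethyl group stands on C4, N1 carries the formal positive charge, and C8 is a methylene end with the formal negative charge. The alkene `[CH2:3]=[CH:7]COC` has two reacting carbons. C3 is a methylene end with two hydrogens, while C7 has one hydrogen and the methoxymethyl group, whose oxygen lies one carbon away from C7. The product `CC[C:4]1=[N:1][CH2:8][CH2:3][C@H:7]1COC` is a neutral cyclic imine with a five-membered ring. Two bonds are new on the product side: C4-C7 forms and C8-C3 forms. C7-C3 drops to a single bond. The triple bond of the ylide appears as a double bond between the same carbon and nitrogen in the product, and both formal charges are gone. C7 is a stereocentre in the product, drawn with one defined configuration.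

The two levels differ in how the energy is computed, not in the structures: the geometries are those of B3LYP-D3(BJ)/def2-SVP; electronic energies in the gas phase are used throughout; reaction energies are differences between the separate, relaxed molecules of the two sides. This step's reaction energy reads -73.5 kcal/mol at B3LYP-D3(BJ)/def2-SVP and -67.9 kcal/mol at B3LYP-D3(BJ)/def2-TZVP, a shift of +5.6 kcal/mol. For this class (262 counted steps), shifts run from +4.1 kcal/mol to +5.8 kcal/mol in eight cases of ten, with a median of +4.9 kcal/mol; among those counted, this step lies inside that span. With a further step of this class in hand, its reaction energy at B3LYP-D3(BJ)/def2-SVP plus 4.9 kcal/mol stands for the one at B3LYP-D3(BJ)/def2-TZVP, usually to within 0.9 kcal/mol, as far as that span reaches from the median; the margin tells how well the one level can stand in for the other in this class, not how accurate either is. Applied to this step, the rule turns -73.5 kcal/mol into -68.6 kcal/mol (plus 4.9 kcal/mol), against -67.9 kcal/mol at B3LYP-D3(BJ)/def2-TZVP, a gap of 0.7 kcal/mol, inside the margin.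

How often such an estimate holds was counted on some computed cases of the class; for further cases it may hold less often.

With the geometries unchanged, a better level, ωB97M-V/def2-TZVP, gives this step a reaction energy of -79.1 kcal/mol.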